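Start with the drawing. The five-membered ring of `C[n:4]1[n:8][n:9][c:5](-c2ccc(-c3cc(F)cc(F)c3)o2)[n:3]1` holds four nitrogens and one carbon. N4 carries a methyl group, and C5 carries a furan ring, which in turn bears a difluorophenyl group. N3 is the ring nitrogen between those two atoms, while N8 and N9 are bonded to each other and complete the ring. The reaction as drawn is `C[n:4]1[n:8][n:9][c:5](-c2ccc(-c3cc(F)cc(F)c3)o2)[n:3]1>>C[N-:4][N+:3]#[C:5]c1ccc(-c2cc(F)cc(F)c2)o1.[N:8]#[N:9]`. The step drawn here, read from left to right, is a loss of dinitrogen from a 2,5-disubstituted tetrazole to a nitrile imine. Bonds C5-N9 and N4-N8 break. The N8-N9 unit leaves as `N#N`. What remains is `C[N-:4][N+:3]#[C:5]c1ccc(-c2cc(F)cc(F)c2)o1`, with the methyl group on N4 and the furan ring on C5.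

The forecaster reasoned that opening the aromatic ring would cost two sigma bonds and the ring's stabilisation, and mistakenly counted one very strong triple bond as the only return, though N3-C5 also becomes a triple bond as drawn. It reasoned that the charge-separated dipole should be less stable than the closed ring. The forecaster thought the furan ring on C5 would help by spreading charge in the developing dipole. The forecaster judged that stretching two ring bonds would demand strong heating. It expected the step to end uphill, since the gain from dinitrogen should fall short of the cost of losing the ring and creating the dipole.

One convention comes first: unless something else is named, an energy here is an electronic energy at ωB97M-V/def2-TZVP on geometries from B3LYP-D3(BJ)/def2-SVP in the gas phase, and a barrier is counted from the reactant at its lowest located minimum. The calculation gives the step a 51.9 kcal/mol barrier in electronic energy above the reactant at its lowest located minimum at ωB97M-V/def2-TZVP//B3LYP-D3(BJ)/def2-SVP in the gas phase. The blind forecast of 42.0 kcal/mol for the barrier in electronic energy above the reactant at its lowest located minimum at ωB97M-V/def2-TZVP//B3LYP-D3(BJ)/def2-SVP in the gas phase was 9.9 kcal/mol too low.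

The count can also begin elsewhere. Starting from the bottom of the path's own reactant end, the step shows a 51.9 kcal/mol barrier in electronic energy above the minimum at the reactant end of the path at ωB97M-V/def2-TZVP//B3LYP-D3(BJ)/def2-SVP in the gas phase.

Next, the geometries stay fixed while the level changes. The barrier in electronic energy above the reactant at its lowest located minimum in the gas phase, always with the saddle point and the minima on both sides as optimised at B3LYP-D3(BJ)/def2-SVP, comes to 43.8 kcal/mol at B3LYP-D3(BJ)/def2-SVP, 42.3 kcal/mol at B3LYP-D3(BJ)/6-31G(d), 52.6 kcal/mol at M06-2X/6-31G(d), 55.4 kcal/mol at ωB97X-D/def2-SVP and 51.9 kcal/mol at ωB97M-V/def2-TZVP. Set against the level that made the geometries, in electronic energy in the gas phase, the change from B3LYP-D3(BJ)/def2-SVP to B3LYP-D3(BJ)/6-31G(d)//B3LYP-D3(BJ)/def2-SVP lowers the barrier, counted from the reactant at its lowest located minimum, by 1.5 kcal/mol. The second comparison runs the other way: in electronic energy in the gas phase, the change from B3LYP-D3(BJ)/def2-SVP to M06-2X/6-31G(d)//B3LYP-D3(BJ)/def2-SVP raises the barrier, counted from the reactant at its lowest located minimum, by 8.8 kcal/mol. The third runs the same way as the second: in electronic energy in the gas phase, the change from B3LYP-D3(BJ)/def2-SVP to ωB97X-D/def2-SVP//B3LYP-D3(BJ)/def2-SVP raises the barrier, counted from the reactant at its lowest located minimum, by 11.6 kcal/mol.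

That leaves where the step leads. The path ends give a reaction energy in electronic energy between the minima at the two ends of the path at ωB97M-V/def2-TZVP//B3LYP-D3(BJ)/def2-SVP in the gas phase that comes to 23.9 kcal/mol. They also give a reaction energy in electronic energy between the minima at the two ends of the path at B3LYP-D3(BJ)/def2-SVP in the gas phase that comes to 21.8 kcal/mol. The separate molecules give a reaction energy in electronic energy between the separate, relaxed molecules of the two sides at ωB97M-V/def2-TZVP//B3LYP-D3(BJ)/def2-SVP in the gas phase that comes to 25.4 kcal/mol. The blind forecast of 18.0 kcal/mol for the reaction energy in electronic energy between the separate, relaxed molecules of the two sides at ωB97M-V/def2-TZVP//B3LYP-D3(BJ)/def2-SVP in the gas phase was 7.4 kcal/mol too low.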